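Which bonds change in `O=[S:2]1(=O)[CH2:8][CH:5]=[CH:1][C@H:4]1Cl>>O=[S:2]=O.Cl/[CH:4]=[CH:1]\[CH:5]=[CH2:8]`, and how high is the barrier of this step? As drawn, from left to right, this step is a cheletropic loss of sulfur dioxide from a 3-sulfolene to a diene.

The bonds to be broken are two, C8-S2 and C4-S2, and they are the two bonds that tie the sulfur to the carbon frame. C8-S2 breaks at the methylene end of the ring, and C4-S2 breaks at the end that carries the chlorine. Three carbon-carbon bonds change their order in the same step: C8-C5 rises to a double bond, C1-C4 rises to a double bond, and C5-C1 drops to a single bond. No pair of atoms that stands apart in the reactant is joined in the products.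

The reactant `O=[S:2]1(=O)[CH2:8][CH:5]=[CH:1][C@H:4]1Cl` is a five-membered ring of one sulfur and four carbons, in the sequence S2, C8, C5, C1, C4, with C4 bonded back to S2. Besides its two ring bonds, S2 carries two doubly bonded oxygens. C8 has two hydrogens. C5 and C1 each have one hydrogen and share the one double bond of the ring. C4 carries one hydrogen and the chlorine, and it is the one stereocentre of the reactant, drawn with a defined configuration. The chlorine remains on C4, and the two oxygens remain on S2.

Two molecules stand on the right. One is sulfur dioxide, `O=S=O`. The other is the diene `[CH2:8]=[CH:5]/[CH:1]=[CH:4]\Cl`, an open chain of four carbons with a double bond at each end. C4 is a stereocentre no longer: it now bears chlorine and hydrogen on a doubly bonded carbon, drawn with the chlorine and C5 on the same side of C1-C4.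

B3LYP-D3(BJ)/def2-SVP, gas phase, for energies, geometries and harmonic frequencies alike; in this class one molecule passes through the saddle point, and both barriers count from the reactant at its lowest located minimum. Added here is the change in zero-point energy, the energy that a molecule's vibrations keep even at absolute zero. A correction of -1.9 kcal/mol leads from 20.1 kcal/mol in electronic energy to 18.2 kcal/mol with zero-point energy. 488 reactions counted for the class: a median correction of -2.0 kcal/mol, four in five between -2.2 kcal/mol and -1.7 kcal/mol. For a further reaction of the class: its electronic barrier less 2.0 kcal/mol, margin 0.3 kcal/mol: enough in at least four of five counted reactions. For this reaction the median correction gives 18.1 kcal/mol, the computed barrier 18.2 kcal/mol: a gap of 0.1 kcal/mol, inside the margin. On the same geometries the more reliable ωB97M-V/def2-TZVP gives this step an electronic barrier of 35.0 kcal/mol.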